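`C=C/[CH:4]=[N+:3](/C)[O-:1].N#CC[C:2]#[CH:6]`

Take nothing here on trust, and start from what is drawn. The bonds change in a ring of five atoms: O1, N3 and C4 from one partner, C2 and C6 from the other. The reaction as drawn is `C=C/[CH:4]=[N+:3](/C)[O-:1].N#CC[C:2]#[CH:6]>>C=C[C@H:4]1[N:3](C)[O:1][C:2](CC#N)=[CH:6]1`. As drawn, from left to right, this step is a 1,3-dipolar cycloaddition of a nitrone to an alkyne.

Read the left side atom by atom. In `C=C/[CH:4]=[N+:3](/C)[O-:1]`, C4 carries one hydrogen and a vinyl group and is joined to N3 by a double bond; N3 carries a methyl group and the formal positive charge; O1 carries the formal negative charge. In `N#CC[C:2]#[CH:6]`, C2 carries the cyanomethyl group, C6 carries a hydrogen, and the two are joined by a triple bond. Now the right side, `C=C[C@H:4]1[N:3](C)[O:1][C:2](CC#N)=[CH:6]1`. C4 is joined to C6, O1 is joined to C2, and the formal charges are gone. Two bonds form, C4-C6 and O1-C2. C4-N3 drops to a single bond. C6-C2 is drawn triple on the left and double on the right. The vinyl group on C4, the methyl group on N3 and the cyanomethyl group on C2 stand outside the ring on both sides.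

A drawing carries structures and nothing more; heights and distances belong to the calculation. What follows is electronic energy at B3LYP-D3(BJ)/def2-SVP in the gas phase, with each barrier counted from the complex of the two partners, wherever nothing else is named. Charges are IAO charges and bond orders are Wiberg bond orders in the IAO basis.

Test C4 and C6 on the climb, with O1 and C2 beside them. How far apart do these pairs stand partway up, and what bond order do they hold? Once 24% of the stretch of the path in which the bonds change lies behind, the electronic energy at B3LYP-D3(BJ)/def2-SVP in the gas phase has come to 15.6 kcal/mol above the complex of the two partners; C4-C6 measures 2.42 Å (bond order 0.15), O1-C2 measures 2.21 Å (0.17).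

How high is the top of the path? The calculation finds a barrier that comes to 19.2 kcal/mol in electronic energy above the complex of the two partners at B3LYP-D3(BJ)/def2-SVP in the gas phase. The sceptic's second opinion on the same point is a barrier that comes to 20.2 kcal/mol in electronic energy above the complex of the two partners at ωB97M-V/def2-TZVP//B3LYP-D3(BJ)/def2-SVP in the gas phase.

Where on the path does that top stand? 42% of the stretch of the path in which the bonds change lies before the transition state. And how far have the forming bonds come there? The two forming bonds have made 33% of their change in bond order at the transition state, on average: by that measure (under 40% early, over 60% late) it is early; where it lies on the way, in per cent of the stretch, is another measure. Along the path the bonds change in one stage.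

Return to C4-C6 and O1-C2 beyond the transition state: what do they measure, and what energy goes with them? Once 96% of the stretch of the path in which the bonds change lies behind, the electronic energy at B3LYP-D3(BJ)/def2-SVP in the gas phase has come to 24.6 kcal/mol below the complex of the two partners; C4-C6 measures 1.61 Å (bond order 0.93), O1-C2 measures 1.43 Å (0.98). Be warned: the point at 96% of that stretch is not the path's end: its energy stands 9.1 kcal/mol above the minimum at the product end of the path. The step as a whole has a reaction energy that comes to -33.7 kcal/mol in electronic energy between the minima at the two ends of the path at B3LYP-D3(BJ)/def2-SVP in the gas phase.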